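The frontier orbital energies of the two reacting molecules open the analysis: partner A is `C[N-:4][N+:9]#[C:5]c1ccc(C)cc1`, which bears N4, C5 and N9, and partner B is `[CH2:6]=[N:1]C`, which bears N1 and C6. The calculation places the HOMO of partner A at -5.8 eV at B3LYP-D3(BJ)/def2-SVP and the LUMO of partner A at -1.3 eV at B3LYP-D3(BJ)/def2-SVP. Partner B has the HOMO of partner B at -6.9 eV at B3LYP-D3(BJ)/def2-SVP and the LUMO of partner B at -0.3 eV at B3LYP-D3(BJ)/def2-SVP. Which pairing of filled and empty orbital offers the narrower gap? The gap from the HOMO of partner A to the LUMO of partner B at B3LYP-D3(BJ)/def2-SVP, 5.5 eV, and the gap from the HOMO of partner B to the LUMO of partner A at B3LYP-D3(BJ)/def2-SVP, 5.5 eV, are about the same.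

The two partners combine as `Cc1ccc([C:5]#[N+:9][N-:4]C)cc1.C[N:1]=[CH2:6]>>Cc1ccc([C:5]2=[N:9][N:4](C)[CH2:6][N:1]2C)cc1`. As drawn, from left to right, this step is a 1,3-dipolar cycloaddition of a nitrile imine to an imine. Two bonds form: C5 joins N1 and N4 joins C6, so a ring of five atoms closes. N1-C6 drops to a single bond, and C5-N9 drops from a triple to a double bond. C5 carries the aryl ring with its methyl group, N1 and N4 each carry a methyl group, and C6 is a methylene end. Do the two new bonds grow at one pace? Where between the two ends of the path does the saddle point lie, and does any intermediate interrupt the path?

By bond order is meant the Wiberg bond order in the IAO basis, by charge the IAO charge, at B3LYP-D3(BJ)/def2-SVP. At the saddle point, which has a single imaginary frequency of 271i cm-1, C5-N1 at the transition state, 2.16 Å, is shorter than N4-C6, 2.47 Å. In bond order, the bond order of N4-C6 at the transition state, 0.18, is smaller than that of C5-N1, 0.25. The bonds of the two partners stand at a bond order of 2.04 for C5-N9 at the transition state and a bond order of 1.77 for N1-C6. The two forming bonds have made 20% of their change in bond order on average. This is an early transition state. The path runs in one stage, and along the path N4-C6 lags behind C5-N1.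

How high is the climb, and where does the step end? The level is M06-2X/def2-TZVP//B3LYP-D3(BJ)/def2-SVP in the gas phase, the energies are given in electronic energy and a barrier is counted from the complex of the two partners, unless something else is named. The climb to the saddle point comes out as a 9.5 kcal/mol barrier at M06-2X/def2-TZVP//B3LYP-D3(BJ)/def2-SVP in the gas phase, in electronic energy, above the complex of the two partners. The step ends with a -58.5 kcal/mol reaction energy at M06-2X/def2-TZVP//B3LYP-D3(BJ)/def2-SVP in the gas phase, in electronic energy, between the minima at the two ends of the path.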